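`N[N:9]([N:6]=[O:7])[CH:4]=O`

Both reactants carry three groups on N9: the formyl carbon C4, the nitroso nitrogen N6 with its oxygen O7, and one further group. That further group is the only thing that varies. It is an amino group in `N[N:9]([CH:4]=O)[N:6]=[O:7]` and a methyl group in `C[N:9]([CH:4]=O)[N:6]=[O:7]`. It stands directly on N9, an atom that gives up a bond in the step. As drawn, the bond N9-C4 breaks and the bond C4-N6 forms, the formyl group passing from one nitrogen to its neighbour through a ring of three atoms. For the amino member the step is `N[N:9]([N:6]=[O:7])[CH:4]=O>>N/[N:9]=[N+:6](\[O-:7])[CH:4]=O`, and in both products N6 carries a positive formal charge and O7 a negative one.

From the structures alone, the forecaster reasoned that the lone pair of the amino group would repel the lone pair on N9 in the reactant. It reasoned that this would raise the starting point and weaken the bond to the formyl carbon. The amino lone pair was also expected to feed the developing double bond between the two nitrogens, and it should in this way help the nitrogen that takes on positive charge. The methyl group was expected to do neither to the same degree. The forecaster judged that the varied group is one bond away from the migrating carbon, and that its effect on the barrier should stay moderate.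

For the energies a convention is needed: unless something else is named, an energy here is an electronic energy at ωB97M-V/def2-TZVP on geometries from B3LYP-D3(BJ)/def2-SVP in the gas phase, and a barrier is counted from the minimum at the reactant end of the path. On the order of the two barriers: the blind forecast that the amino member would have the lower barrier holds: the barrier in electronic energy above the minimum at the reactant end of the path at ωB97M-V/def2-TZVP//B3LYP-D3(BJ)/def2-SVP in the gas phase for the amino member, 40.2 kcal/mol, is lower than that for the methyl member, 52.2 kcal/mol. From one member to the other, the calculation gives that the barrier in electronic energy above the minimum at the reactant end of the path at ωB97M-V/def2-TZVP//B3LYP-D3(BJ)/def2-SVP in the gas phase of the amino member lies 12.0 kcal/mol below that of the methyl member. On the size of the gap: the blind forecast of 3.0 kcal/mol for the gap by which the amino member would lie below the other, both barriers taken in electronic energy above the minimum at the reactant end of the path at ωB97M-V/def2-TZVP//B3LYP-D3(BJ)/def2-SVP in the gas phase, came out 9.0 kcal/mol too small.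

The end of the step comes next, where the calculation gives that the reaction energy in electronic energy between the minima at the two ends of the path at ωB97M-V/def2-TZVP//B3LYP-D3(BJ)/def2-SVP in the gas phase for the methyl member, 21.3 kcal/mol, is higher than that for the amino member, 6.9 kcal/mol. As for the place of the saddle point on the path, the transition state is central in both members.

The varied group stands on N9. The bond to ask about at once is N9-C4, and here the two members are about the same in the N9-C4 distance and the charge on C4, all at the transition state. For the new bond, the calculation gives that C4-N6 at the transition state of the amino member, 1.79 Å, is longer than that bond at the transition state of the methyl member, 1.75 Å. Within the amino member, C4-N6 at the transition state of the amino member, 1.79 Å, and N9-C4, 1.82 Å, are about the same; within the other, C4-N6 at the transition state of the methyl member, 1.75 Å, is shorter than N9-C4, 1.81 Å.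

The charges remain, and for them the bond orders are of Wiberg's kind, in the IAO basis and the charges are IAO charges, at B3LYP-D3(BJ)/def2-SVP. On the atom that bears the varied group, the charge on N9 at the transition state of the methyl member, -0.18 e, is more negative than that at the transition state of the amino member, -0.07 e. On its neighbour, the charge on N6 at the transition state of the methyl member, 0.25 e, is more positive than that at the transition state of the amino member, 0.16 e. Which charge at the transition state goes with the lower barrier?

In this pair the lower barrier in electronic energy above the minimum at the reactant end of the path at ωB97M-V/def2-TZVP//B3LYP-D3(BJ)/def2-SVP in the gas phase goes with the less positive charge on N6 at the transition state.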